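`O[CH-:7][NH+:8]=[CH2:2].[H][H]`

Two bonds have to be made here and one has to go: C7-Ha forms, C2-Hb forms, and Ha-Hb breaks. The starting materials are `O[CH-:7][NH+:8]=[CH2:2]` and dihydrogen, `[H][H]`. In the first of them N8 sits between two carbons. It carries a formal positive charge and is drawn with a double bond to the methylene carbon C2. C7, on the other side of N8, carries the formal negative charge and a hydroxyl group. The hydrogen molecule delivers one atom to each carbon end, Ha to C7 and Hb to C2, and what comes out is the neutral amino alcohol `O[CH2:7][NH:8][CH3:2]`, with no formal charges left anywhere.

Count the atoms that take part: C7, N8, C2, Hb and Ha. At the saddle point these reacting atoms form a ring of five. The whole reaction reads `O[CH-:7][NH+:8]=[CH2:2].[H][H]>>O[CH2:7][NH:8][CH3:2]`.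

The saddle point and the minima on both sides of it were optimised at B3LYP-D3(BJ)/def2-SVP in the gas phase; the other levels are single points on those structures. For a chemist who wants to quote a barrier for this hydrogen addition, the open questions are practical ones. How high is the climb at the level that gave the structures? What does the dispersion term contribute to it? How does the number move when the same structures are handed to another level?

A convention is needed before any energy appears: what follows is electronic energy at B3LYP-D3(BJ)/def2-SVP in the gas phase wherever nothing else is named, with each barrier counted from the separated molecules.

Start with the dispersion term, the one thing that separates the two levels of the same basis set. The calculation finds that at B3LYP-D3(BJ)/def2-SVP, in electronic energy, the D3(BJ) dispersion term lowers the barrier, counted from the separated molecules, by 2.7 kcal/mol.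

Now to the two levels of the other basis set. According to the calculation, set against B3LYP-D3(BJ)/def2-SVP, M06-2X/def2-TZVP//B3LYP-D3(BJ)/def2-SVP raises the barrier, counted from the separated molecules, by 4.1 kcal/mol, both in electronic energy in the gas phase. For the remaining level, the calculation finds that set against B3LYP-D3(BJ)/def2-SVP, ωB97M-V/def2-TZVP//B3LYP-D3(BJ)/def2-SVP raises the barrier, counted from the separated molecules, by 2.2 kcal/mol, both in electronic energy in the gas phase.

With the shifts told, the barriers themselves can stand side by side. The calculation gives them as follows for this hydrogen addition: keeping the structures of the saddle point and of the minima on both sides as B3LYP-D3(BJ)/def2-SVP gave them, the barrier in electronic energy above the separated molecules in the gas phase is 5.8 kcal/mol at B3LYP-D3(BJ)/def2-SVP, 8.5 kcal/mol at B3LYP/def2-SVP, 9.9 kcal/mol at M06-2X/def2-TZVP and 8.1 kcal/mol at ωB97M-V/def2-TZVP.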